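In the step `C[C@@H:3]([O:1][CH:9]=[CH2:4])[C:5]#[C:2]C=O>>C[CH:3]=[C:5]=[C:2](C=O)[CH2:4][CH:9]=[O:1]`, C3 carries a methyl group and a hydrogen, and it is bonded to O1 and to the alkyne carbon C5. O1 leads on to C9, a vinyl carbon with a hydrogen, whose partner in the double bond is the methylene end C4. C5 is triple-bonded to C2, and C2 bears the aldehyde group. On the right of the arrow C4 is bonded to C2, C9 is an aldehyde carbon, and C3, C5 and C2 make up an allene. As drawn, C4-C2 forms and O1-C3 breaks. Drawn alongside, C9-O1 and C3-C5 rise to double bonds, C4-C9 drops to a single bond and C5-C2 drops from triple to double. At the transition state the reacting atoms form a ring of six atoms: C3, O1, C9, C4, C2 and C5.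

The step drawn here, read from left to right, is a propargyl Claisen-type [3,3]-sigmatropic rearrangement to an allene. In the computed transition state, the group on the carbon losing its bond to oxygen is pseudo-equatorial: seen along the breaking bond, it lies farther than that carbon's hydrogen from the carbon beyond the oxygen; the pseudo-axial arrangement was not computed, so this barrier is that of the pseudo-equatorial arrangement alone and is not shown to be the reaction's lowest.

C4-C2 joins the methylene end to the alkyne carbon that bears the aldehyde group, and O1-C3 ties the vinyl oxygen to the carbon with the methyl group. Bond orders are Wiberg bond orders in the IAO basis and charges are IAO charges. Where on the way does the transition state lie? The transition state comes at 34% of the stretch of the path in which the bonds change. And how far have the two bonds changed there? The two forming and breaking bonds have made 29% of their change in bond order at the transition state, on average: by that measure (under 40% early, over 60% late) it is early; where it lies on the way, in per cent of the stretch, is another measure.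

Now the height of that point. Unless something else is named, an energy here is an electronic energy at B3LYP-D3(BJ)/def2-SVP in the gas phase, and a barrier is counted from the minimum at the reactant end of the path. The atoms to look at are C4 and C2 on one side, O1 and C3 on the other. At 34% of the stretch of the path in which the bonds change the electronic energy at B3LYP-D3(BJ)/def2-SVP in the gas phase is 21.7 kcal/mol above the minimum at the reactant end of the path, with C4-C2 at 2.01 Å (bond order 0.41), O1-C3 at 1.53 Å (0.78). The climb comes out as a barrier of 21.7 kcal/mol in electronic energy above the minimum at the reactant end of the path at B3LYP-D3(BJ)/def2-SVP in the gas phase. Beside it stands a barrier of 26.0 kcal/mol in electronic energy above the minimum at the reactant end of the path at ωB97M-V/def2-TZVP//B3LYP-D3(BJ)/def2-SVP in the gas phase.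

Which of the two bonds has come further at the transition state? At the transition state, C4-C2 is further along than O1-C3. And do they change together or one after the other? Along the path O1-C3 lags behind C4-C2. Along the path the bonds change in one stage. At what point of the stretch is each bond half changed? C4-C2 is half changed at 38% of the stretch of the path in which the bonds change, and O1-C3 is half changed at 63% of that stretch.

The bonds C4-C2 and O1-C3 come up once more, on the other side of the transition state. At 99% of the stretch of the path in which the bonds change the electronic energy at B3LYP-D3(BJ)/def2-SVP in the gas phase is 8.5 kcal/mol below the minimum at the reactant end of the path, with C4-C2 at 1.54 Å (bond order 0.94), O1-C3 at 2.34 Å (0.06). The point at 99% of that stretch is not the path's end: its energy stands 20.0 kcal/mol above the minimum at the product end of the path. The step has a -28.5 kcal/mol reaction energy in electronic energy between the minima at the two ends of the path at B3LYP-D3(BJ)/def2-SVP in the gas phase.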